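Question: for the endo cycloaddition of `ClC1=CCC=C1` to `N#C/C=C/Cl`, what does the phrase "the barrier" stand for, and which figures can all carry that name?

Answer. Start from the drawn structures. In `Cl[C:4]1=[CH:2]C[CH:6]=[CH:9]1` a chlorine atom sits on C4, an inner carbon of the diene unit, while the two ends, C2 and C6, each carry a hydrogen and are joined through the ring methylene group. In `N#C/[CH:5]=[CH:8]/Cl` the cyano group stands on C5 and a chlorine atom on C8, on opposite sides of the double bond. C2-C5 forms and C6-C8 forms, giving `N#C[C@@H:5]1[C@@H:8](Cl)[C@@H:6]2[CH:9]=[C:4](Cl)[C@H:2]1C2`. C2-C4, C9-C6 and C5-C8 each drop to a single bond, and C4-C9 rises to a double bond. The reacting atoms form a ring of six atoms at the transition state. How high does this one saddle point lie, and how does the figure depend on the kind of energy and on the starting point of the count?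

A convention comes before any energy: what follows is electronic energy at ωB97M-V/def2-TZVP on geometries from B3LYP-D3(BJ)/def2-SVP in the gas phase wherever nothing else is named, with each barrier counted from the separated molecules. With it, the calculation finds a 17.0 kcal/mol barrier in electronic energy above the separated molecules at ωB97M-V/def2-TZVP//B3LYP-D3(BJ)/def2-SVP in the gas phase.

Now the kind of energy is varied. Including the vibrational ground state leads to an 18.8 kcal/mol barrier in electronic energy with zero-point energy above the separated molecules at ωB97M-V/def2-TZVP//B3LYP-D3(BJ)/def2-SVP in the gas phase. The thermal terms then yield an 18.0 kcal/mol barrier in enthalpy above the separated molecules at ωB97M-V/def2-TZVP//B3LYP-D3(BJ)/def2-SVP in the gas phase. With the entropy term the computed value is a 32.1 kcal/mol barrier in free energy (harmonic, 1 atm) above the separated molecules at ωB97M-V/def2-TZVP//B3LYP-D3(BJ)/def2-SVP in the gas phase. The treatment of low modes after Grimme places the entropy of every vibration between that of a harmonic oscillator and that of a free rotor, closer to the rotor the softer the vibration, and leaves zero-point energy and enthalpy harmonic. Under this treatment the saddle point has a 32.5 kcal/mol barrier in free energy (low modes after Grimme, 1 atm) above the separated molecules at ωB97M-V/def2-TZVP//B3LYP-D3(BJ)/def2-SVP in the gas phase. Changing the standard state as well leaves a 30.6 kcal/mol barrier in free energy (low modes after Grimme, 1 M) above the separated molecules at ωB97M-V/def2-TZVP//B3LYP-D3(BJ)/def2-SVP in the gas phase.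

Next the starting point of the count. From where else can the climb be counted? A second zero gives a 22.3 kcal/mol barrier in electronic energy above the complex of the two partners at ωB97M-V/def2-TZVP//B3LYP-D3(BJ)/def2-SVP in the gas phase. In free energy the same zero gives a 25.2 kcal/mol barrier in free energy (low modes after Grimme, 1 atm) above the complex of the two partners at ωB97M-V/def2-TZVP//B3LYP-D3(BJ)/def2-SVP in the gas phase. How far apart do the two zeros lie on the level of the geometries? There, counted from the complex of the two partners the barrier in electronic energy at B3LYP-D3(BJ)/def2-SVP in the gas phase is 7.8 kcal/mol higher than counted from the separated molecules. Keep basis-set superposition in mind: with a double-zeta basis, partners that sit close use each other's basis functions, so the complex and the saddle point both come out a few kcal/mol too low relative to the separated molecules.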